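The bonds to make and break go by the atom labels in this reaction: `COc1ccccc1[C-:2]([CH:9]=[CH2:4])[N+:1]#[C:3]C>>COc1ccccc1[C:2]1=[CH:9][CH2:4][C:3](C)=[N:1]1`. The step drawn here, read from left to right, is a 1,5-electrocyclisation of a C-vinyl nitrile ylide.

Note to self, bonds: one forms, C3-C4, and none breaks. Everything else is a change of order between atoms that are already joined.

Reactant, read along its open chain: the five atoms run C4, C9, C2, N1, C3. The two ends, C3 and C4, are unconnected as drawn. C4 is a terminal methylene carbon with two hydrogens, double-bonded to C9. C9 bears one hydrogen and is single-bonded to C2. C2 carries the formal negative charge and has three neighbours: C9, N1 and an aryl ring. That ring is a benzene ring with a methoxy group on the carbon ortho to the one bonded to C2. N1 carries the formal positive charge, which leaves the molecule neutral overall. N1 has two neighbours, C2 and C3. C3 is triple-bonded to N1 and bears a methyl group and no hydrogen.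

Now the changes between the labelled atoms. C3-C4 forms and joins the two ends of the chain. C2-C9 rises to a double bond. C9-C4 drops to a single bond. C3-N1, a triple bond in the reactant, drops to a double bond. C2 and N1 are joined by a bond drawn single on both sides.

The product is a five-membered ring of four carbons and one nitrogen, an isomer of the reactant with no formal charges. New in it: C4 is a ring methylene between C9 and C3, C3 bears its methyl group and C4, and C2 bears the aryl ring as a ring member.

Counted from the reactant at its lowest located minimum; in this class one molecule passes through the saddle point; all at B3LYP-D3(BJ)/def2-SVP, geometries and harmonic frequencies too, as an ideal gas at 298.15 K and 1 atm. The Gibbs free energy of activation is the electronic barrier plus the changes in zero-point energy and thermal enthalpy, plus the entropy term, which is minus the temperature times the change in entropy. The barrier goes from 11.1 kcal/mol in electronic energy to 11.7 kcal/mol in free energy: by +0.6 kcal/mol. One molecule keeps its translation and nearly all its rotation: the entropy term alone comes to +1.7 kcal/mol. Four in five of 66 counted reactions of the class show a correction from -0.2 kcal/mol to +1.0 kcal/mol, median +0.7 kcal/mol; here it lies inside that range. A margin of 0.9 kcal/mol around the electronic barrier plus 0.7 kcal/mol took in at least four in five of these reactions: keep it for a further reaction. This reaction's own sum, 11.8 kcal/mol, misses the computed 11.7 kcal/mol by 0.1 kcal/mol: inside the margin.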